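`COc1cccc(/[C:3](C)=[S+:2]/[O-:7])c1.FC(F)(F)[C:4]#[CH:8]>>COc1cccc([C@:3]2(C)[S:2][O:7][C:4](C(F)(F)F)=[CH:8]2)c1`

`C/[C:3](C1CCCC1)=[S+:2]\[O-:7].FC(F)(F)[C:4]#[CH:8]>>C[C@:3]1(C2CCCC2)[S:2][O:7][C:4](C(F)(F)F)=[CH:8]1`

Each of the two reactions drawn here, read from left to right, is a 1,3-dipolar cycloaddition of a sulfine (a thiocarbonyl oxide) to an alkyne.

One group is all that separates the two drawings: the 3-methoxyphenyl member has a 3-methoxyphenyl ring on C3, and the cyclopentyl member has a cyclopentyl ring on that same carbon. The changed group therefore sits directly on a reacting atom, one that gains a bond. In the 3-methoxyphenyl member, the methoxy group stands further off, meta to the ring carbon attached to C3. The cyclopentyl group is a saturated ring of five carbons, joined to C3 through one of them.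

The rest of each sulfine is the same. C3 also carries a methyl group and is double-bonded to S2, which is drawn with a positive charge. S2 is bonded to O7, which is drawn with a negative charge. The partner in both reactions is one small alkyne: C4 carries the trifluoromethyl group, and C8 is the end carbon, with a hydrogen on it.

Two bonds form, C3-C8 and O7-C4. Nothing is drawn as breaking outright: C3-S2 drops to a single bond, and C8-C4 goes from a triple to a double bond. Each product is a neutral ring of five atoms, running C3, S2, O7, C4, C8. In it, C3 holds the methyl group, the changed group, S2 and C8.

Both members' barriers are counted from the separated molecules; electronic energy and the gas phase apply to every barrier here; a gap is called only where it is larger than 1.0 kcal/mol; the geometries come from B3LYP-D3(BJ)/def2-SVP for both levels. The 3-methoxyphenyl member's barrier stands at 10.0 kcal/mol and the cyclopentyl member's at 11.6 kcal/mol at B3LYP-D3(BJ)/def2-SVP: the two lie 1.6 kcal/mol apart, and the 3-methoxyphenyl member has the lower barrier. At ωB97M-V/def2-TZVP the barrier is 18.9 kcal/mol for the 3-methoxyphenyl member and 21.2 kcal/mol for the cyclopentyl member, a gap of 2.3 kcal/mol with the 3-methoxyphenyl member as the lower. Set against B3LYP-D3(BJ)/def2-SVP, ωB97M-V/def2-TZVP moves the 3-methoxyphenyl member's barrier by +8.9 kcal/mol and the cyclopentyl member's by +9.6 kcal/mol; the gap between the two, counted as the cyclopentyl member's barrier less the 3-methoxyphenyl member's, changes from +1.6 kcal/mol to +2.3 kcal/mol, by 0.7 kcal/mol. Among 562 counted pairs that 457 reactions of the class form, the same change of level moves a barrier by 10.3 kcal/mol in the median and a pair's gap by 0.5 kcal/mol, sizes without sign; eight of ten gaps move by 1.1 kcal/mol or less; where the gap is called at B3LYP-D3(BJ)/def2-SVP, in 276 pairs, the order holds at ωB97M-V/def2-TZVP in 214, turns in none and is too close to call in 62; this pair is one of those counted. As for a further pair of this class, the gap at ωB97M-V/def2-TZVP is usually found within 1.1 kcal/mol of the gap at B3LYP-D3(BJ)/def2-SVP; a single barrier is another matter: its median move, 10.3 kcal/mol, is at least twice the gap's, 0.5 kcal/mol; none of these numbers says how accurate either level is. For this pair the gap's move is 0.7 kcal/mol: within the 1.1 kcal/mol that covers eight cases of ten; the 3-methoxyphenyl member has the lower barrier at B3LYP-D3(BJ)/def2-SVP and at ωB97M-V/def2-TZVP alike: the order holds.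

How often such an estimate holds was counted on some computed cases of the class; for further cases it may hold less often.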